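The bonds that have to be made and broken are read from the atom labels of the reaction as drawn: `C[C@@H:2]1[CH:5]=[C:6](C(=O)C(F)(F)F)[CH2:1][N:9]=[N:3]1>>C/[CH:2]=[CH:5]\[C:6](C(=O)C(F)(F)F)=[CH2:1].[N:9]#[N:3]`. As drawn, from left to right, this step is a retro-Diels-Alder loss of dinitrogen from a 3,6-dihydropyridazine to a diene. Two bonds break, C2-N3 and C1-N9, and these are the two bonds that tie the nitrogen pair to carbon. No new bond joins atoms that stand apart in the reactant; every other change is a change of bond order between atoms already bonded. The reactant `C[C@@H:2]1[CH:5]=[C:6](C(=O)C(F)(F)F)[CH2:1][N:9]=[N:3]1` is a six-membered ring that runs C2, C5, C6, C1, N9, N3 and back to C2. N9 and N3 are adjacent ring nitrogens joined by a double bond, and each holds one ring carbon: N3 holds C2, and N9 holds C1. C2 is a stereocentre that bears a methyl group and one hydrogen. C5 bears one hydrogen and is joined to C6 by the carbon-carbon double bond of the ring. C6 bears a trifluoroacetyl group, a carbonyl group whose carbon also holds a trifluoromethyl group. C1 is a methylene group between C6 and N9. On the product side, C2-C5 rises to a double bond, C6-C1 rises to a double bond, and C5-C6 drops to a single bond. N9-N3 becomes the triple bond of dinitrogen, `N#N`, a separate molecule. The other product, `C/[CH:2]=[CH:5]\[C:6](C(=O)C(F)(F)F)=[CH2:1]`, is an open-chain diene: C2 is no longer a stereocentre, its methyl group stands cis to C6 across C2-C5, C1 is a methylene end, and C6 keeps the trifluoroacetyl group. Gas phase, electronic energies, barriers from the reactant at its lowest located minimum; the geometries come from B3LYP-D3(BJ)/def2-SVP. This step's barrier reads 14.9 kcal/mol at M06-2X/def2-TZVP and 16.2 kcal/mol at ωB97M-V/def2-TZVP, a move by +1.3 kcal/mol. Eight of ten of the 326 steps of its class computed alike show a move between +0.9 kcal/mol and +1.5 kcal/mol, with a median of +1.1 kcal/mol: this step lies inside that span. For a next step of this class computed alike: add the class's median to the barrier at M06-2X/def2-TZVP and allow for 0.4 kcal/mol: so near the sum came to the barrier at ωB97M-V/def2-TZVP in eight of ten or more of these steps. For this step too the sum came within the allowance: 16.0 kcal/mol, 0.2 kcal/mol from its barrier at ωB97M-V/def2-TZVP.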